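`O=[C:5]([CH:3]=[N+:6]=[N-:8])[CH2:7]CC(F)(F)F`

One bond has to be made and two have to be broken here: C7-C3 forms, C7-C5 breaks, C3-N6 breaks. The whole reaction, with its labels, is `O=[C:5]([CH:3]=[N+:6]=[N-:8])[CH2:7]CC(F)(F)F>>[N:8]#[N:6].O=[C:5]=[CH:3][CH2:7]CC(F)(F)F`.

The starting molecule is `[N-:8]=[N+:6]=[CH:3][C:5](=O)[CH2:7]CC(F)(F)F`, an open chain with no ring in it. At its centre stands the carbonyl carbon C5, which holds the oxygen by a double bond and has two carbon neighbours, C3 and C7. C3 bears one hydrogen and the diazo group: it is joined to N6, which carries the formal positive charge, and N6 is joined to the terminal N8, which carries the formal negative charge. C7 is a methylene carbon. Its other neighbour is a second methylene, and that second methylene carries the trifluoromethyl group. The fluorines therefore sit on neither the reacting atoms nor their direct neighbours.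

In this one step, C7 moves across from C5 to C3, taking the rest of the chain with it. C5-C3 rises to a double bond. N6 and N8 leave as `N#N`, a neutral molecule with a triple bond between its two atoms, and both formal charges are gone.

The organic product is the ketene `O=[C:5]=[CH:3][CH2:7]CC(F)(F)F`. The oxygen is still on C5, which now has two double bonds, one to the oxygen and one to C3, and no other neighbour. C3 keeps its hydrogen and now holds C7. Beyond C7 nothing has changed: the second methylene comes next, and the trifluoromethyl group stands at the end of the chain. In the starting molecule C5 stood in the middle of the carbon chain, between C3 and C7; in the ketene C3 stands between C5 and C7, and C5 is at the end.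

56 reactions that we have computed ourselves make up a card of this reaction's class: each, as drawn, a Wolff rearrangement, each with a path that joins its two ends; all of them start from a diazoketone in which a primary carbon shifts (Wolff). Energies are electronic energies at ωB97M-V/def2-TZVP//B3LYP-D3(BJ)/def2-SVP in the gas phase; a barrier counts from the minimum at the reactant end of the path. Eight of ten barriers of the card lie between 33.0 kcal/mol and 36.1 kcal/mol; the median is 34.0 kcal/mol. How far such an estimate carries, the members show: left out in turn and given the median of the others, they are missed by 1.0 kcal/mol on the mean; for 88% of them the estimate lies within two kcal/mol. The card's estimate for this reaction, made without it, comes to 34.0 kcal/mol. The barrier from the calculation itself is 34.8 kcal/mol. Among the card's barriers this one lies inside the span that holds eight of ten. The estimate came out 0.8 kcal/mol too low, a miss about as large as the card's mean error of 1.0 kcal/mol. At the saddle point, C7-C3 measures 2.20 Å to 2.24 Å in eight of ten of the card's reactions, 2.22 Å by the card's estimate and 2.21 Å in the calculation; C7-C5 measures 1.59 Å to 1.64 Å in eight of ten of the card's reactions, 1.60 Å by the card's estimate and 1.60 Å in the calculation; C3-N6 measures 2.11 Å to 2.23 Å in eight of ten of the card's reactions, 2.19 Å by the card's estimate and 2.21 Å in the calculation. Judged by how far the bond changes have come, the transition state is central.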